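Study notes on this step, starting at the reactant end of the path, where every bond is still as drawn on the left. One partner is `[BH3-:3][NH3+:4]`: B3 and N4 are bonded to each other, B3 carries three hydrogens and a formal minus charge, and N4 carries three hydrogens and a formal plus charge. Of those hydrogens, H3 on B3 and H4 on N4 are the ones that move. The other partner is `N#Cc1cccc([C:1](C2CC2)=[O:8])c1`: C1 is the carbonyl carbon, double-bonded to O8, and it also holds a three-membered carbon ring and a benzene ring. That benzene ring carries a cyano group in the meta position to the carbonyl carbon.

Written as one line, the step is `[BH3-:3][NH3+:4].N#Cc1cccc([C:1](C2CC2)=[O:8])c1>>[BH2:3][NH2:4].N#Cc1cccc([C@@H:1](C2CC2)[OH:8])c1`. The step drawn here, read from left to right, is a transfer of two hydrogens from an amine borane to a carbonyl group.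

Read off the drawing, H3 goes from boron to carbon and H4 goes from nitrogen to oxygen. So B3-H3 breaks and H3-C1 forms, H4-N4 breaks and H4-O8 forms: two bonds form, two break. C1-O8 drops to a single bond, and C1 ends up with four different groups: the former H3, O8 with the former H4 on it, the three-membered ring and the benzene ring. B3 and N4 end up with two hydrogens each and no formal charges. Those four bonds to hydrogen are what I want to follow.

Ground rules for the numbers: what follows is electronic energy at B3LYP-D3(BJ)/def2-SVP in the gas phase wherever nothing else is named, with each barrier counted from the complex of the two partners. And the bond orders are of Wiberg's kind, in the IAO basis and the charges are IAO charges.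

To look at now: H4-O8 and H3-C1, the new bonds, beside H4-N4 and B3-H3, the bonds that go. 3% into the stretch of the path in which the bonds change, the electronic energy at B3LYP-D3(BJ)/def2-SVP in the gas phase stands at 7.0 kcal/mol above the complex of the two partners; H4-O8 is 1.67 Å long (bond order 0.10), H3-C1 is 2.04 Å long (0.06), H4-N4 is 1.04 Å long (0.80), B3-H3 is 1.22 Å long (0.90).

Where on the path does the transition state lie? The transition state comes at 39% of the stretch of the path in which the bonds change, and judged by how far the bond changes have come, the transition state is early. How high is that saddle point? The calculation gives a barrier in electronic energy above the complex of the two partners at B3LYP-D3(BJ)/def2-SVP in the gas phase that comes to 14.2 kcal/mol. Right beside it stands a barrier in electronic energy above the complex of the two partners at ωB97M-V/def2-TZVP//B3LYP-D3(BJ)/def2-SVP in the gas phase that comes to 17.7 kcal/mol.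

Now the two bonds at H4. Do H4-O8 and H4-N4 change together or one after the other? Along the path H4-O8 and H4-N4 change together, and along the path the bonds change in one stage. How do those two stand at the transition state? H4-O8 and H4-N4 are about equally far along at the transition state. And how does B3-H3 stand against each of them there? At the transition state, H4-O8 is less advanced than B3-H3, and at the transition state, H4-N4 is less advanced than B3-H3. What about the pair at H3, B3-H3 and H3-C1? B3-H3 and H3-C1 are about equally far along at the transition state.

Then watch B3-H3 and H4-N4 on the product side of the transition state. 74% into the stretch of the path in which the bonds change, the electronic energy at B3LYP-D3(BJ)/def2-SVP in the gas phase stands at 1.2 kcal/mol below the complex of the two partners; H4-O8 is 0.98 Å long (bond order 0.76), H3-C1 is 1.12 Å long (0.80), H4-N4 is 1.78 Å long (0.11), B3-H3 is 1.71 Å long (0.12).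

At 74% of that stretch the path is not yet at its end: the energy there lies 8.9 kcal/mol above the minimum at the product end of the path. For the whole step the calculation finds a reaction energy in electronic energy between the minima at the two ends of the path at B3LYP-D3(BJ)/def2-SVP in the gas phase that comes to -10.1 kcal/mol.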